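Two bonds have to be made in `C/[CH:1]=[N+:5](/C)[O-:8].FC(F)[C:6]#[CH:3]>>C[C@H:1]1[N:5](C)[O:8][CH:3]=[C:6]1C(F)F`: C1-C6 and O8-C3. In the same step C1-N5 drops to a single bond and C6-C3 drops to a double bond. C6 carries the difluoromethyl group, C3 carries a hydrogen, and the product is a ring of five atoms: C1, N5, O8, C3 and C6.

The step drawn here, read from left to right, is a 1,3-dipolar cycloaddition of a nitrone to an alkyne.

How high is the climb to the saddle point? Which kind of energy do we mean by that climb, and from which starting point do we count it? Let us fix a convention on the board. The setting, unless another is named: electronic energy, ωB97M-V/def2-TZVP//B3LYP-D3(BJ)/def2-SVP, the gas phase; a barrier is measured from the separated molecules.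

The computed climb comes to a 9.2 kcal/mol barrier at ωB97M-V/def2-TZVP//B3LYP-D3(BJ)/def2-SVP in the gas phase, in electronic energy, above the separated molecules. Next on our ladder stands a 10.7 kcal/mol barrier at ωB97M-V/def2-TZVP//B3LYP-D3(BJ)/def2-SVP in the gas phase, in electronic energy with zero-point energy, above the separated molecules. Then we write down a 10.0 kcal/mol barrier at ωB97M-V/def2-TZVP//B3LYP-D3(BJ)/def2-SVP in the gas phase, in enthalpy, above the separated molecules.

The free energy of activation is the free-energy difference between the transition state and the starting point, the quantity that enters a rate constant. Our harmonic entry is a 23.2 kcal/mol barrier at ωB97M-V/def2-TZVP//B3LYP-D3(BJ)/def2-SVP in the gas phase, in free energy (harmonic, 1 atm), above the separated molecules. Treating the low modes after Grimme, we reach a 23.9 kcal/mol barrier at ωB97M-V/def2-TZVP//B3LYP-D3(BJ)/def2-SVP in the gas phase, in free energy (low modes after Grimme, 1 atm), above the separated molecules.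

Now we change the standard state. The harmonic treatment comes to a 21.3 kcal/mol barrier at ωB97M-V/def2-TZVP//B3LYP-D3(BJ)/def2-SVP in the gas phase, in free energy (harmonic, 1 M), above the separated molecules. The Grimme treatment comes to a 22.0 kcal/mol barrier at ωB97M-V/def2-TZVP//B3LYP-D3(BJ)/def2-SVP in the gas phase, in free energy (low modes after Grimme, 1 M), above the separated molecules.

So far every entry starts from the separated molecules. The two partners also meet in a complex, and we can start the count there. From that zero the calculation has a 15.4 kcal/mol barrier at ωB97M-V/def2-TZVP//B3LYP-D3(BJ)/def2-SVP in the gas phase, in electronic energy, above the complex of the two partners. The free-energy column, harmonic, holds an 18.1 kcal/mol barrier at ωB97M-V/def2-TZVP//B3LYP-D3(BJ)/def2-SVP in the gas phase, in free energy (harmonic, 1 M), above the complex of the two partners.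

How far apart do the two zeros lie? Counted from the complex of the two partners the barrier in electronic energy at B3LYP-D3(BJ)/def2-SVP in the gas phase is 9.5 kcal/mol higher than counted from the separated molecules. One caution: in a basis of this size each partner borrows the other's basis functions once the two are close, which lowers the complex and the transition state by a few kcal/mol against the separated molecules (basis-set superposition).

Where does the step lead? It ends at `C[C@@H]1C(C(F)F)=CON1C`. The calculation gives a reaction energy of -48.6 kcal/mol at ωB97M-V/def2-TZVP//B3LYP-D3(BJ)/def2-SVP in the gas phase, in electronic energy, between the minima at the two ends of the path. The step shows a reaction energy of -45.9 kcal/mol at B3LYP-D3(BJ)/def2-SVP in the gas phase, in electronic energy, between the minima at the two ends of the path.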